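Start with the whole reaction in front of you: `C[C:9](=O)[O:7]/[CH:2]=[C:8](/C1OCCO1)[C:6](C)=[O:4]>>C[C:9](=O)[O:4]/[C:6](C)=[C:8](/C1OCCO1)[CH:2]=[O:7]`. Read the left side atom by atom. C2 carries one hydrogen and O7, and it is joined by a double bond to C8. O7 is the ester oxygen, and it holds the acetyl group, whose carbonyl carbon is C9. C8 carries a dioxolane ring and also C6. C6 is a ketone carbon, with a methyl group and its carbonyl oxygen O4. Now read the right side. The acetyl group stands on O4, C6 carries the methyl group and a double bond to C8, and C2 is an aldehyde carbon with O7 as its carbonyl oxygen.

The step drawn here, read from left to right, is a 1,5-shift of an acyl group between the two oxygens of an enol ester of a 1,3-dicarbonyl compound.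

Compare the two sides and you can list the changes yourself. O4-C9 forms and O7-C9 breaks, which carries C9 from one oxygen to the other. C6-C8 rises to a double bond and C2-O7 rises to a double bond. O4-C6 drops to a single bond and C8-C2 drops to a single bond. The dioxolane ring stays as drawn, and so do both methyl groups.

You will need two measures as you walk along the path, energy and bond order. What follows is electronic energy at B3LYP-D3(BJ)/def2-SVP in the gas phase wherever nothing else is named, with each barrier counted from the minimum at the reactant end of the path. In the same way, the bond orders are of Wiberg's kind, in the IAO basis. The path has a single stage.

Put your finger on C9 and look at its two bonds to the oxygens, O4-C9 and O7-C9. 1% into the stretch of the path in which the bonds change, the electronic energy at B3LYP-D3(BJ)/def2-SVP in the gas phase stands at 2.0 kcal/mol above the minimum at the reactant end of the path; O4-C9 is 2.35 Å long (bond order 0.06), O7-C9 is 1.41 Å long (0.91).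

Where does the transition state lie? The transition state lies at 49% of the stretch of the path in which the bonds change.

How far have the two bonds on C9 changed at the transition state? In the calculation, the two forming and breaking bonds have made 52% of their change in bond order at the transition state, on average: by that measure (under 40% early, over 60% late) it is central; where it lies on the way, in per cent of the stretch, is another measure.

Go back to C9 now, and to O4 and O7 on either side of it. 50% into the stretch of the path in which the bonds change, the electronic energy at B3LYP-D3(BJ)/def2-SVP in the gas phase stands at 13.0 kcal/mol above the minimum at the reactant end of the path; O4-C9 is 1.71 Å long (bond order 0.50), O7-C9 is 1.78 Å long (0.44).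

The point at 50% of that stretch is not the path's end: its energy stands 10.8 kcal/mol above the minimum at the product end of the path. For the whole step the calculation gives a 2.2 kcal/mol reaction energy in electronic energy between the minima at the two ends of the path at B3LYP-D3(BJ)/def2-SVP in the gas phase.

And how high is the barrier you have just walked over? The climb comes out as a 13.0 kcal/mol barrier in electronic energy above the minimum at the reactant end of the path at B3LYP-D3(BJ)/def2-SVP in the gas phase. Beside it stands a 15.3 kcal/mol barrier in electronic energy above the minimum at the reactant end of the path at ωB97M-V/def2-TZVP//B3LYP-D3(BJ)/def2-SVP in the gas phase.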